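On seeing `C/[C:4](N)=[C:6](/C)[C:3]([NH2:7])=[O:1]` and `C[C:6](=[C:3]=[O:1])[C:4](C)(N)[NH2:7]`, the forecaster thought of a migration of the amide nitrogen within one molecule. The drawn structures show this much: N7 leaves the carbonyl carbon C3, where C3-N7 breaks, and attaches to the amino-bearing carbon C4, where C4-N7 forms. C6 lies between the two carbons, so the reacting atoms C3, C6, C4 and N7 close a ring of four at the transition state. In the product C3 belongs to a ketene unit, and C4 carries two amino groups and a methyl group.

The forecaster reasoned that the amide would give up the delocalization of its nitrogen lone pair into the carbonyl group as C3 became a ketene carbon. It reasoned that the conjugation between the amino group on C4 and the amide would likewise be destroyed, since C4 would end as a saturated carbon. The product was therefore expected to lie above the reactant in energy. The forecaster judged a four-centre arrangement to be costly in geometry and in electronic terms, and it expected a very high barrier. Because the step should run against the energy, the forecaster expected a transition state resembling the product. The breaking bond should then be stretched substantially, and the forming bond was expected to be the shorter of the two.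

The calculation can now be set against this, geometry before energy. As to the course of the reaction, the path has a single stage. The saddle point has a single imaginary frequency of 313i cm-1, and within that mode C4-N7 makes up 94% of the stretching of the two forming and breaking bonds in the imaginary mode. The calculation gives lengths of 1.95 Å for C4-N7 and 1.55 Å for C3-N7 at the transition state. For reference, the amide bond starts from a C3-N7 distance of 1.38 Å at the reactant end of the path, and the new bond ends at a C4-N7 distance of 1.47 Å at the product end of the path.

How far the bonds have changed is a matter of bond orders, and here bond orders are Wiberg bond orders in the IAO basis and charges are IAO charges, at B3LYP-D3(BJ)/def2-SVP. The calculation gives a C4-N7 bond order of 0.46 at the transition state and a C3-N7 bond order of 0.80. Expressed as progress, on average the two forming and breaking bonds stand at 39% of their change in bond order. The carbon framework and the carbonyl group can be read at the same point, with a C6-C4 bond order of 1.04, a C3-C6 bond order of 1.41 and a C3-O1 bond order of 1.64. The charges at the receiving carbon are given as C4 with a charge of 0.14 e at the reactant end of the path and C4 with a charge of 0.29 e at the transition state.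

The energies need a convention: unless something else is named, an energy here is an electronic energy at ωB97M-V/def2-TZVP on geometries from B3LYP-D3(BJ)/def2-SVP in the gas phase, and a barrier is counted from the minimum at the reactant end of the path. The calculation gives a reaction energy of 25.1 kcal/mol in electronic energy between the minima at the two ends of the path at ωB97M-V/def2-TZVP//B3LYP-D3(BJ)/def2-SVP in the gas phase. For the height of the saddle point three functionals were applied, and on this one geometry the barrier in electronic energy above the minimum at the reactant end of the path in the gas phase comes to 45.2 kcal/mol at B3LYP-D3(BJ)/def2-SVP, 47.6 kcal/mol at M06-2X/def2-TZVP and 45.7 kcal/mol at ωB97M-V/def2-TZVP.

The verdicts can be taken item by item. On the barrier, the blind forecast of 58.0 kcal/mol for the barrier in electronic energy above the minimum at the reactant end of the path at ωB97M-V/def2-TZVP//B3LYP-D3(BJ)/def2-SVP in the gas phase came out 12.3 kcal/mol too high. On the place of the saddle point along the path, the blind forecast that the transition state would be late does not hold: the saddle point is early. On the forming bond, the blind forecast of 1.85 Å for C4-N7 at the transition state came out 0.10 Å too short, which counts as a hit. On the breaking bond, the forecast of 1.95 Å for C3-N7 came out 0.40 Å too long.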